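I start with what is drawn. The dipole is `CC[C:2](C(=O)OC)=[N+:6]=[N-:5]`. C2 carries an ethyl group and a methyl ester group, and it is joined to N6, which is joined to the terminal N5. The partner is `FC(F)(F)[C:9]#[CH:3]`. C9 bears the trifluoromethyl group, and C3 bears only a hydrogen. The product is `CC[C@:2]1(C(=O)OC)[N:6]=[N:5][C:9](C(F)(F)F)=[CH:3]1`. I read the changes off these drawings. C2-C3 forms. N5-C9 forms. C2-N6 drops to a single bond, and C3-C9 drops from a triple to a double bond. The reacting atoms form a ring of five atoms at the transition state, and the ester carbonyl group is s-trans to the reacting C2-N6 double bond.

What would one expect without any number? The forecaster reasoned that both ends of the dipole close onto the alkyne in one transition state. The forecaster argued that the ester group pulls electron density out of the dipole, and it reasoned that the trifluoromethyl group does likewise to the alkyne. The forecaster concluded that two such partners should give an unpolarized and rather late transition state, so it expected a barrier that is not small. The forecaster thought that the s-trans arrangement would cost slightly in alignment between carbonyl and dipole. For the reaction energy, the forecaster reasoned that two new sigma bonds bought with one pi bond of the alkyne should make the step strongly downhill. The forecaster expected the quaternary carbon and the non-aromatic ring to take something away from that.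

Now I need an energy, and first a convention: barriers are counted from the separated molecules; unless something else is named they are given in electronic energy, in the gas phase, at ωB97M-V/def2-TZVP//B3LYP-D3(BJ)/def2-SVP. With that fixed, the saddle point stands as a 12.5 kcal/mol barrier in electronic energy above the separated molecules at ωB97M-V/def2-TZVP//B3LYP-D3(BJ)/def2-SVP in the gas phase. On the height of this climb, the blind forecast of 19.5 kcal/mol for the barrier in electronic energy above the separated molecules at ωB97M-V/def2-TZVP//B3LYP-D3(BJ)/def2-SVP in the gas phase came out 7.0 kcal/mol too high. The far side of the step is reached with a -52.8 kcal/mol reaction energy in electronic energy between the separate, relaxed molecules of the two sides at ωB97M-V/def2-TZVP//B3LYP-D3(BJ)/def2-SVP in the gas phase. The blind forecast of -44.0 kcal/mol for the reaction energy in electronic energy between the separate, relaxed molecules of the two sides at ωB97M-V/def2-TZVP//B3LYP-D3(BJ)/def2-SVP in the gas phase came out 8.8 kcal/mol too high.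

I go on through the kinds of energy. Going from electronic energy to electronic energy with zero-point energy at B3LYP-D3(BJ)/def2-SVP in the gas phase moves the barrier, counted from the separated molecules, by 0.6 kcal/mol, which counts as about the same. Next the thermal terms: going from electronic energy to enthalpy at B3LYP-D3(BJ)/def2-SVP in the gas phase moves the barrier, counted from the separated molecules, by 0.4 kcal/mol, which counts as about the same. The free energy of activation is the difference in free energy between the transition state and the chosen starting point, at a stated temperature and standard state. Here the calculation yields a 25.0 kcal/mol barrier in free energy (harmonic, 1 atm) above the separated molecules at ωB97M-V/def2-TZVP//B3LYP-D3(BJ)/def2-SVP in the gas phase. I change the standard state and find a 23.1 kcal/mol barrier in free energy (harmonic, 1 M) above the separated molecules at ωB97M-V/def2-TZVP//B3LYP-D3(BJ)/def2-SVP in the gas phase. I treat the low modes after Grimme and keep that standard state, which leaves a 24.2 kcal/mol barrier in free energy (low modes after Grimme, 1 M) above the separated molecules at ωB97M-V/def2-TZVP//B3LYP-D3(BJ)/def2-SVP in the gas phase.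

One question remains: from where do I count? I move the starting point and get a 17.8 kcal/mol barrier in electronic energy above the complex of the two partners at ωB97M-V/def2-TZVP//B3LYP-D3(BJ)/def2-SVP in the gas phase. In free energy the same zero goes with a 19.5 kcal/mol barrier in free energy (harmonic, 1 M) above the complex of the two partners at ωB97M-V/def2-TZVP//B3LYP-D3(BJ)/def2-SVP in the gas phase.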